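Note to self, one step, read straight off the drawing: `C[S@@:7]([CH2:3][CH:1]=[CH2:6])=[O:5]>>C[S:7][O:5][CH2:6][CH:1]=[CH2:3]`. Groups at the reacting atoms: S7 carries a methyl group, the oxygen O5 and the methylene carbon C3, and S7 is drawn with a defined configuration. O5 is a terminal oxygen, bonded to S7 alone. C3 is a methylene carbon with S7 and C1 as its neighbours. C1 is a methine carbon, bearing one hydrogen and joined to both C3 and C6. C6 is the terminal methylene carbon of the alkene. The three-carbon chain C3, C1, C6 carries hydrogens alone, and the methyl group on S7 is the one group beyond the reacting atoms.

The step drawn here, read from left to right, is a [2,3]-sigmatropic rearrangement of an allylic sulfoxide or selenoxide (the Mislow-Evans type).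

Now the account of the atoms. The left side is the allyl methyl sulfoxide: sulfur joined to two carbons and doubly bonded to oxygen, with the alkene between C1 and C6. The right side is a sulfenate ester: S7 holds the methyl group and O5, O5 links S7 to C6, C6 is joined to C1, and the alkene now stands between C1 and C3. The drawing of the product has no stereo mark at S7.

Bond bookkeeping, one bond at a time. C6-O5 forms. C3-S7 breaks. That is one new bond and one lost, and the allyl chain ends up attached through its other end. C1-C3 rises to a double bond. C6-C1 drops to a single bond. S7-O5 drops to a single bond, and these two atoms stay joined on both sides of the arrow. The methyl group stays on S7 throughout, and the carbon chain keeps its sequence of C3, C1 and C6, with the double bond moved along it. Five bonds change in all, and every one of them lies among the same five atoms. At the saddle point those reacting atoms form a ring of five atoms: C6, O5, S7, C3 and C1.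

At B3LYP-D3(BJ)/def2-SVP in the gas phase: electronic energies, counted from the minimum at the reactant end of the path; a bond's progress is the share made of its change in Wiberg bond order between the path's two ends. 13.1 kcal/mol is the barrier, -9.5 kcal/mol the reaction energy. The saddle point has C6-O5 at 2.07 Å (bond order 0.37) and C3-S7 at 2.47 Å (bond order 0.36). On the mean the two forming and breaking bonds have come 46% of their way at the saddle point; the 43 steps of its class computed alike show a median of 45%, eight of ten between 39% and 48%: this step lies inside that span. Halved at the median of their reaction energies, -10.6 kcal/mol, these steps show a median of 42% at the saddle points of the more downhill half and of 47% in the other half: in this class the bonds have come less far at the saddle points of the more downhill steps; this step is of the less downhill half. Three classes computed alike, in the order of their median reaction energies, each with that median and with the median of how far the bonds have come at its saddle points: a 1,3-dipolar cycloaddition of an azomethine imine to an alkyne, 57 steps: -58.7 kcal/mol, 24%; this step's class, 43 steps: -10.6 kcal/mol, 45%; a cheletropic loss of sulfur dioxide from a 3-sulfolene to a diene, 485 steps: +1.0 kcal/mol, 54%. Within 6 points of the median of this step's class: there lie eight of ten or more of its steps, and so much a next step of the class has to allow for; less far the more downhill that next step is. The def2-SVP basis is too small for the bonds of oxidised sulfur. With the geometries unchanged, a better level, ωB97M-V/def2-TZVP, gives this step a barrier of 25.6 kcal/mol and a reaction energy of +0.9 kcal/mol. At ωB97M-V/def2-TZVP the median reaction energy for this step's class would be about -2 kcal/mol in place of -10.6 kcal/mol. At ωB97M-V/def2-TZVP the median reaction energy for the cheletropic loss of sulfur dioxide from a 3-sulfolene to a diene would be about +14 kcal/mol in place of +1.0 kcal/mol. By experiment, the equilibrium between an allylic sulfoxide and its sulfenate usually lies on the side of the sulfoxide.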